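The one bond that has to be made in `C/[C:3]([CH:4]=[CH2:9])=[CH:6]/[C:8](C)=[C:5]=O>>C[C:3]1=[CH:4][CH2:9][C:5](=O)[C:8](C)=[CH:6]1` is C5-C9, and no two atoms bonded on the left part company on the right. The bonds around it rearrange. C4-C9 drops to a single bond, C3-C4 rises to a double bond, C6-C3 drops to a single bond, C8-C6 rises to a double bond, and C5-C8 drops to a single bond.

The step drawn here, read from left to right, is a six-electron ring closure of a dienylketene to a cyclohexa-2,4-dienone.

What sits on the reacting atoms? C9 is a methylene end with two hydrogens, bonded to C4, which carries one hydrogen. C5 is the ketene carbon, bonded to oxygen and to C8, and it carries no hydrogen. Methyl groups stand on C3 and C8, and C6 carries one hydrogen. The chain from C5 to C9 runs through C8, C6, C3 and C4, so joining its two ends closes a ring. The ring of the product has six atoms, with the oxygen outside it as a ketone group.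

Three questions are open. How close are C5 and C9 at the saddle point? What do the bonds around them look like there? Does charge pass between the two ends?

Take the gap. The optimised saddle point has C5-C9 measuring 2.23 Å at the transition state, and the closed ring has C5-C9 measuring 1.52 Å at the product end of the path.

By bond order is meant the Wiberg bond order in the IAO basis, by charge the IAO charge, at B3LYP-D3(BJ)/def2-SVP. On that measure the saddle point has C5-C9 with a bond order of 0.27 at the transition state, and C5-C9 has covered 26% of the way to its product bond order. Among the bonds drawn double on the left, the same structure has C4-C9 with a bond order of 1.63, C6-C3 with a bond order of 1.55 and C5-C8 with a bond order of 1.45. Among those drawn single on the left, it has C3-C4 with a bond order of 1.22 and C8-C6 with a bond order of 1.25.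

Where between reactant and product does this structure lie? The transition state is early, and along the path the bonds change in one stage.

Now the charge on the two ends. The open chain has C5 with a charge of 0.43 e at the reactant end of the path and C9 with a charge of -0.29 e. The saddle point has C5 with a charge of 0.38 e at the transition state and C9 with a charge of -0.32 e.

How high is the climb to this structure? The level is ωB97M-V/def2-TZVP//B3LYP-D3(BJ)/def2-SVP in the gas phase and the energies are given in electronic energy, unless something else is named; a barrier is counted from the minimum at the reactant end of the path. In the calculation, keeping the structures of the saddle point and of the minima on both sides as B3LYP-D3(BJ)/def2-SVP gave them, the barrier in electronic energy above the minimum at the reactant end of the path in the gas phase is 6.6 kcal/mol at B3LYP-D3(BJ)/def2-SVP, 6.2 kcal/mol at B3LYP-D3(BJ)/6-31G(d), 9.1 kcal/mol at M06-2X/6-31G(d), 10.3 kcal/mol at ωB97X-D/6-311+G(d,p) and 10.3 kcal/mol at ωB97M-V/def2-TZVP.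

Does a surrounding medium move that number? As computed, going from the gas phase to the SMD (solvation model based on density) continuum model of acetonitrile at B3LYP-D3(BJ)/def2-SVP, in electronic energy, moves the barrier, counted from the reactant at its lowest located minimum, by 0.7 kcal/mol, which counts as about the same.

Where does the step end, once the ring has closed? The path finishes with a reaction energy in electronic energy between the minima at the two ends of the path at ωB97M-V/def2-TZVP//B3LYP-D3(BJ)/def2-SVP in the gas phase that comes to -35.0 kcal/mol.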